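Let us begin with what the forecaster could see: the structures, the bonds that change, the level and the medium. It saw no number of the calculation, and neither do we for the moment. On the board we write the step: `c12c(O)c(c(c(c1OC(C)(CC2)C)C=O)O)[CH:5]=[O:6].C1C[CH:7]=[C:4](CC1)[N:8]1[C@@H](CCC1)C([OH:2])=O>>c1(C=O)c2c(CCC(O2)(C)C)c(c([C@@H:5]([OH:6])[C@@H:7]2CCCC/[C:4]2=[N+:8]2\[C@@H](CCC2)C([O-:2])=O)c1O)O`

In kind, the step is an addition of a proline enamine to an aldehyde.

Let us read the drawing slowly. The substrate carries two formyl groups on its ring, and the one that reacts is C5 with O6. In the cyclohexanone proline enamine, N8 is bonded to C4, and C4 is doubly bonded to C7 within a six-membered ring. The acid group of the proline unit holds H2 on O2. Two bonds form, C5-C7 and O6-H2, and one breaks, H2-O2. In the product C4-C7 has dropped to a single bond, N8-C4 has risen to a double bond, and C5-O6 has dropped to a single bond. The product carries a positive charge on N8 and a negative charge on O2.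

Now we put ourselves in the forecaster's place. The forecaster pictured C7 attacking C5 with the acid delivering H2 to O6 in one event. It reasoned that the acid would activate the aldehyde and neutralise the growing alkoxide, and that this should keep the barrier in check. The forecaster judged this aldehyde to be no ordinary one, however. It reasoned that a formyl group between two ring hydroxyl groups would behave like a vinylogous acid, with a less electrophilic C5. Attack should also sacrifice that conjugation. The forecaster expected the partners to be well bound before attack, and that should raise the barrier further. The forecaster concluded that the barrier should lie somewhat above that of a simple aldehyde.

The forecaster turned next to the proton. It reasoned that O6 would become strongly basic only as C5 pyramidalises. It expected proton transfer to be well in progress but slightly less advanced than carbon-carbon bond formation. It expected H2 to sit closer to O2, with H2-O2 stretched and O6-H2 short.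

We can now uncover the board. For what comes next, barriers start from the complex of the two partners, in gas-phase electronic energy, save where noted.

Behind coordinates and energies stands the neural network potential OrbMol v2.

The calculation arrives at a 23.3 kcal/mol barrier. The path started from a single initial conformer.

The blind guess of 14.0 kcal/mol for the barrier was 9.3 kcal/mol too low.

The step as a whole comes with a reaction energy that comes to 10.3 kcal/mol from one end of the path to the other.

Let us stay with the saddle point and take the bonds one at a time. The new carbon-carbon contact comes in with C5-C7 at 2.18 Å at the saddle point.

The bond orders are Wiberg values, from GFN2-xTB.

For that same contact we find a C5-C7 bond order of 0.35 in the transition structure. Around the enamine carbons the optimised structure has a C4-C7 bond order of 1.38 and an N8-C4 bond order of 1.35. At the aldehyde we read a C5-O6 bond order of 1.29.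

Now for the proton, taking the oxygen that receives it. The product has O6-H2 of length 0.98 Å in the path's last minimum. The saddle point has an O6-H2 bond order of 0.60 at the transition state and an O6-H2 distance of 1.07 Å at the transition state.

The forecast of 1.30 Å for O6-H2 ended up 0.23 Å too long.

The bond that breaks is H2-O2. The reactant has H2-O2 at 0.98 Å at the path's start. The saddle point has an H2-O2 bond order of 0.22 at the saddle. By these bond orders, the guess that proton transfer would be slightly less advanced than carbon-carbon bond formation did not hold.

O6-H2 at the saddle point, 1.07 Å, is shorter than H2-O2, 1.37 Å.

The blind forecast of 1.15 Å for H2-O2 in the transition state proved 0.22 Å too short. The potential approximates ωB97M-V with def2-TZVPD. A shift fitted to DFT on related steps lowered the energy of the saddle point by three tenths of a kcal/mol.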